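`O=C(C(F)(F)F)[C:3]#[N+:6][S-:4].FC(F)(F)Oc1ccc([C:9]#[N:5])cc1`

The bonds to be made are C3-N5 and S4-C9, and no bond has to be broken, in this reaction: `O=C(C(F)(F)F)[C:3]#[N+:6][S-:4].FC(F)(F)Oc1ccc([C:9]#[N:5])cc1>>O=C(C(F)(F)F)[c:3]1[n:6][s:4][c:9](-c2ccc(OC(F)(F)F)cc2)[n:5]1`. The step drawn here, read from left to right, is a 1,3-dipolar cycloaddition of a nitrile sulfide to a nitrile.

What is the sulfur-bearing molecule? Its reacting part is a chain of three atoms, C3, N6 and S4. C3 is joined to N6 by a triple bond, and N6 is joined to S4 by a single bond. As drawn, N6 carries a formal positive charge and S4 a formal negative charge. C3 has one further neighbour, the carbonyl carbon of a trifluoroacetyl group, whose other side is a trifluoromethyl group. S4 has no neighbour besides N6.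

What is the partner? It is a benzene ring with two groups para to each other: a cyano group and a trifluoromethoxy group. The cyano group consists of C9 and N5, linked by a triple bond. C9 is attached to the ring, and N5 is the terminal atom.

How do the two molecules join? The two ends of the chain meet the two atoms of the cyano group: C3 bonds to N5, and S4 bonds to C9. C3-N6 and N5-C9 are triple bonds as drawn in the reactants. Each goes down in order and stays as a bond of the new ring.

What is new in the product? A five-membered ring runs through C3, N6, S4, C9 and N5. In it, C3 bears the trifluoroacetyl group and C9 bears the trifluoromethoxy-substituted benzene ring. The formal charges of the chain are gone.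

Gas phase, electronic energies, barriers from the separated molecules; the geometries come from B3LYP-D3(BJ)/def2-SVP. At B3LYP-D3(BJ)/def2-SVP this step's barrier is 3.7 kcal/mol, at B3LYP-D3(BJ)/def2-TZVP 7.1 kcal/mol: a move by +3.4 kcal/mol. In its class, 32 steps computed alike, the same change comes to +3.0 kcal/mol in the median and to between +2.3 kcal/mol and +3.4 kcal/mol in eight of ten: this step lies at the upper edge of that span. Add the class's median to a barrier at B3LYP-D3(BJ)/def2-SVP: in eight of ten or more of these steps the sum lay within 0.7 kcal/mol of the barrier at B3LYP-D3(BJ)/def2-TZVP; on a next step of the class allow for as much. For this step too the sum came within the allowance: 6.7 kcal/mol, 0.4 kcal/mol from its barrier at B3LYP-D3(BJ)/def2-TZVP; without the median added the miss is 3.4 kcal/mol; this step is itself among the 32 steps counted.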